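`C=[CH:5][NH:2][C:3]#[C:6][NH2:1]`

Let me start with the bonds. C5-C3 forms. N2-C5 breaks. That is the whole of what is made and lost as drawn, so I keep my eye on these two.

The reactant is `C=[CH:5][NH:2][C:3]#[C:6][NH2:1]`. I read it atom by atom. C5 is the inner carbon of a vinyl group, and it is bonded to N2. N2 carries one hydrogen and is bonded to C3. C3 is triply bonded to C6, and C6 carries the amino nitrogen N1. The chain is vinyl, nitrogen, alkyne, amine.

The product is `[H]/[N:2]=[C:3](\[C-:6]=[NH2+:1])[CH:5]=C`. Now C5 sits on C3, and the vinyl group has kept its own double bond. N2 still has its hydrogen and is drawn doubly bonded to C3. C6 is drawn with a negative formal charge and N1 with a positive one, with a double bond between them, and the C3-C6 triple bond has dropped to a single bond. The vinyl group has moved from N2 to the neighbouring atom C3.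

The atoms C5, N2 and C3 are the ones that matter for the move. They make a ring of three at the transition state. C6 and N1 stand outside that ring.

What do I want to know? Do the two bonds change one after the other, and in which order? Where on the path does the transition state lie? How high is the barrier?

I need my terms settled. On the bonds: by bond order is meant the Wiberg bond order in the IAO basis, by charge the IAO charge. On the energies: unless something else is named, an energy here is an electronic energy at B3LYP-D3(BJ)/def2-SVP in the gas phase, and a barrier is counted from the minimum at the reactant end of the path.

I walk the path from the reactant end. I stop at a point near the middle of the stretch and look at the two contacts of C5, the one to C3 and the one to N2. There, at 51% of the stretch of the path in which the bonds change the electronic energy at B3LYP-D3(BJ)/def2-SVP in the gas phase is 46.5 kcal/mol above the minimum at the reactant end of the path, with C5-C3 at 1.80 Å (bond order 0.31), N2-C5 at 1.46 Å (0.94).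

That raises the question of sequence. The calculation finds that along the path C5-C3 changes before N2-C5.

Next, the top. Where is it? In the calculation, the transition state lies at 77% of the stretch of the path in which the bonds change. And how high is it? The climb to that point is a barrier in electronic energy above the minimum at the reactant end of the path at B3LYP-D3(BJ)/def2-SVP in the gas phase that comes to 61.3 kcal/mol. Taking the same geometries to a second method, I get a barrier in electronic energy above the minimum at the reactant end of the path at ωB97M-V/def2-TZVP//B3LYP-D3(BJ)/def2-SVP in the gas phase that comes to 63.6 kcal/mol.

Now I go past the top, toward the product end. What is there to look at? Again the two contacts of C5, and the energy that remains. At the close of the stretch, at 99% of the stretch of the path in which the bonds change the electronic energy at B3LYP-D3(BJ)/def2-SVP in the gas phase is 34.2 kcal/mol above the minimum at the reactant end of the path, with C5-C3 at 1.49 Å (bond order 0.96), N2-C5 at 2.10 Å (0.07).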